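The reactant is an open chain built around one quaternary carbon that carries a methyl group, a hydroxyl group, a primary carboxamide and an amidine group; the product is an acyclic urea whose nitrogen sits on an amino-substituted enol carbon.

`[H]/[N:4]=[C:5](\N)[C:3](C)(O)[C:1](N)=O>>C/[C:3](O)=[C:5](\N)[NH:4][C:1](N)=O`

As drawn, N4-C1 forms and C1-C3 breaks, and the carboxamide carbon passes from carbon to nitrogen within a ring of four reacting atoms.

The Wiberg bond orders (IAO basis, at B3LYP-D3(BJ)/def2-SVP) of the bonds that change, each at the reactant end of the path, at the transition state and at the product end: N4-C1 0.01, 0.87, 1.07; C1-C3 0.90, 0.44, 0.01; C5-C3 0.93, 1.13, 1.67; N4-C5 1.72, 1.33, 1.02.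

N4-C1 joins the imine nitrogen of the amidine to the carbonyl carbon of the carboxamide, while C1-C3 ties that carbonyl carbon to the carbon bearing the methyl and hydroxyl groups. In the calculation, among the bonds that form or break the one furthest along at the transition state is N4-C1, which forms, at 81% of its change in bond order; the one least far along is C1-C3, which breaks, at 52%.

A synchronicity of 1 would mean that the bonds that form or break (N4-C1 and C1-C3) have all gone through the same share of their change in bond order at the transition state; it is 0.78, and the bonds that only change their order are not counted in it.

Again reactant end, transition state, product end of the path: the labelled atoms' IAO charges, at B3LYP-D3(BJ)/def2-SVP, in e: C1 0.41, 0.43, 0.49; C3 0.17, 0.09, 0.13; C5 0.27, 0.29, 0.11; N4 -0.56, -0.32, -0.37.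

N4 is the imine nitrogen of the amidine group: it carries one hydrogen, is drawn with a double bond to the amidine carbon in the reactant, and stands in the product as the urea nitrogen between the enol carbon and the carbonyl group. On the computed charges, among the labelled atoms N4 has become more positive by 0.24 e on the way to the transition state, more than any other.

Added up over the changing bonds that end at one atom, the Wiberg orders at the reactant end of the path, at the transition state and at the product end come to: N4 (N4-C1 and N4-C5): 1.73, 2.20, 2.09, highest at the transition state.

For the migration of the carboxamide group from C3 to N4 the calculation gives a 64.3 kcal/mol barrier in electronic energy above the minimum at the reactant end of the path at ωB97M-V/def2-TZVP//B3LYP-D3(BJ)/def2-SVP in the gas phase.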